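`N#CC[C@:9]1([F:3])[N:5]=[N:7]1`

How does this fluorinated ring give up its nitrogen, and how high is the climb on the way?

Let us take it slowly and begin with the bonds. Two bonds have to break, C9-N5 and C9-N7, and no new bond between separate atoms appears in the drawing. Written out, the change is `N#CC[C@:9]1([F:3])[N:5]=[N:7]1>>N#CC[C:9][F:3].[N:5]#[N:7]`.

Read the left side atom by atom. C9 is part of a three-membered ring with N5 and N7, and those two nitrogens are joined to each other by a double bond. Notice that each nitrogen in the ring is bonded to C9 and to the other nitrogen, and to nothing else. Outside the ring, C9 holds F3 and a methylene carbon, and that methylene carbon carries the cyano group. Count the neighbours of C9: four in all, two of them nitrogen.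

Now read the right side. The two nitrogens stand apart as `[N:5]#[N:7]`, with N5 and N7 joined by a triple bond. C9 stays in `N#CC[C:9][F:3]` with its two remaining neighbours, F3 and the methylene carbon, so it ends up with two bonds where it had four. The cyano group and the methylene carbon are drawn alike on both sides.

The step drawn here, read from left to right, is a loss of dinitrogen from a diazirine to a carbene.

The drawing tells us which atoms part company. The energy cost and the place of the top on the path come from the calculation. Two conventions come in here. In what follows, unless something else is named, barriers are counted from the minimum at the reactant end of the path and given in electronic energy, in the gas phase, at B3LYP-D3(BJ)/def2-SVP. Also, the bond orders are of Wiberg's kind, in the IAO basis.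

Keep your eye on the two ring bonds at C9, namely C9-N5 and C9-N7, as we walk along the path. At 27% of the stretch of the path in which the bonds change, the electronic energy at B3LYP-D3(BJ)/def2-SVP in the gas phase is 35.1 kcal/mol above the minimum at the reactant end of the path, with C9-N5 at 1.63 Å (bond order 0.79), C9-N7 at 1.90 Å (0.67).

Where does the transition state lie? The transition state is reached at 35% of the stretch of the path in which the bonds change.

What do C9-N5 and C9-N7 look like there? At 35% of the stretch of the path in which the bonds change, the electronic energy at B3LYP-D3(BJ)/def2-SVP in the gas phase is 36.3 kcal/mol above the minimum at the reactant end of the path, with C9-N5 at 1.70 Å (bond order 0.69), C9-N7 at 1.99 Å (0.56).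

How high is that top? The climb comes out as a barrier of 36.3 kcal/mol at B3LYP-D3(BJ)/def2-SVP in the gas phase, in electronic energy, above the minimum at the reactant end of the path. Beside it stands a barrier of 36.7 kcal/mol at ωB97M-V/def2-TZVP//B3LYP-D3(BJ)/def2-SVP in the gas phase, in electronic energy, above the minimum at the reactant end of the path.

How far have the bond changes come at the transition state? Judged by how far the bond changes have come at the transition state, 37% on average (under 40% early, over 60% late), the transition state is early; the per cent of the stretch says where it lies on the way, which is another measure. The path runs in one stage.

Now return to C9-N5 and C9-N7, the two bonds that hold N5 and N7 to C9. At 77% of the stretch of the path in which the bonds change, the electronic energy at B3LYP-D3(BJ)/def2-SVP in the gas phase is 23.0 kcal/mol above the minimum at the reactant end of the path, with C9-N5 at 2.18 Å (bond order 0.18), C9-N7 at 2.46 Å (0.13). The path goes on beyond the point at 77% of that stretch: the energy there is still 12.0 kcal/mol above the minimum at the product end of the path. The calculation finds an 11.0 kcal/mol reaction energy at B3LYP-D3(BJ)/def2-SVP in the gas phase, in electronic energy, between the minima at the two ends of the path.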